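The step under discussion is this one: `[Pd:4]([CH2:5][CH2:6]c1cnc2c(S(=O)(N=C(N2)C)=O)c1)(<-[P:3](c1c(-c2ccccc2)cccc1)(C(C)(C)C)C(C)(C)C)[Cl:1]>>[PdH:4]<-1(<-[CH:6](=[CH2:5]1)c1cnc2c(c1)S(N=C(N2)C)(=O)=O)([Cl:1])<-[P:3](C(C)(C)C)(C(C)(C)C)c1ccccc1-c1ccccc1`. The drawing can be traced from the methyl group, on the ring carbon that lies between the two nitrogens of a six-membered ring; that ring also holds a sulfonyl group, whose sulfur is bonded to a carbon of the fused pyridine ring. From a further carbon of the pyridine ring the path continues to C6, then to C5, and C5 is bonded to Pd4. What happens here is a beta-hydride elimination at palladium. In the starting complex Pd4 holds a biphenylyl di-tert-butylphosphine and chloride. The origin of both geometries and energies is a neural network potential, OrbMol v2. In the drawing Pd4-H6 forms while C6-H6 breaks; C6 joins Pd4 as part of the bound alkene. At the start H6 and C6 are held by Pd4 in an agostic contact that is not drawn. At the start C5 stands across Pd4 from P3, at the end the former H6 from Cl1, and no rearranged form was examined. This is a single step of the cycle, from a complex taken as already formed.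

A blind forecast came first; it was given the drawing, the type of step and a note on the start, and no number. The forecaster reasoned that the side-on hold at the start had already paid for much of the opening of a site on the metal, leaving only a short passage of H6 from C6 to Pd4 and hence a small barrier. It took the strained feature of the start to be the strongly donating alkyl carbon C5 opposite the phosphine, each weakening the other's hold on the metal, and it judged that a weaker alkene donor in that position, with the new hydride opposite a weakly opposing chloride, would ease this. The electron-poor heteroaryl ring on C6 seemed to help twice, by weakening the benzylic bond to H6 and by making the alkene a better acceptor of back-donation. The tert-butyl groups and biphenyl arm seemed to favour the flatter alkene, at a little cost for an aryl-bearing alkene near the phosphine. Against these gains stood the stabilising contact already present and the trade of a carbon-hydrogen bond for a metal hydride and a modest alkene bond, which led it to a step about thermoneutral and slightly uphill. For the saddle point it pictured a late transfer, with the metal-hydrogen bond almost made and the bond from C6 to H6 well stretched.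

The calculated path begins with the bond that is lost. At the outset C6-H6 is 1.21 Å, at the top 1.61 Å. Pd4-H6 is 1.55 Å at the top and 1.52 Å at the finish. For C6-H6 at the saddle point the forecast came to 1.52 Å, 0.09 Å too short, and the guess for Pd4-H6 in the transition state, 1.60 Å, lay 0.05 Å too long. Around these two bonds the rest of the frame moves as well. At the outset Pd4-C6 is 2.30 Å, at the top 2.26 Å. At the top Pd4-C5 is 2.13 Å; it is 2.01 Å at the outset and 2.35 Å at the finish. At the top C5-C6 comes to 1.40 Å; it is 1.48 Å at the outset and 1.35 Å at the finish. At the outset Pd4-P3 is 2.44 Å, at the top 2.35 Å, at the finish 2.27 Å. Pd4-Cl1 is 2.33 Å at the outset, 2.38 Å at the top and 2.42 Å at the finish.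

OrbMol v2 was fitted to ωB97M-V/def2-TZVPD, and a small network trained at this level on like steps corrected its electronic energies. Zero-point energy is missing from the electronic energies, while a hydrogen moves in this step. Barriers start from the starting minimum, in gas-phase electronic energy. The step takes a climb of 1.5 kcal/mol to the saddle point. A single initial conformer lies behind the barrier. On the barrier the forecaster offered 6.0 kcal/mol, which is 4.5 kcal/mol too high. Counted from the start, the final form is 4.5 kcal/mol lower. On the end minus the start the forecaster named 2.0 kcal/mol, which is 6.5 kcal/mol too high. In one direction, forward or back, the barrier lies near the method's error.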